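For the step `CC[C@@:5]1(c2cccc([N+](=O)[O-])c2)[CH2:2][C:4](=O)[O:1]1>>CC[C:5](c1cccc([N+](=O)[O-])c1)=[O:1].O=[C:4]=[CH2:2]`, which bonds change between the labelled atoms, and what barrier does the calculation find for it? The step drawn here, read from left to right, is a [2+2] cycloreversion of a beta-lactone to a ketene and a carbonyl compound. C5 in the reactant carries an ethyl group and a phenyl ring with a nitro group in the meta position, it bears no hydrogen, and it is a stereocentre as drawn. Its two other partners are the ester oxygen O1 and the methylene carbon C2. C2 bears two hydrogens and is also bonded to C4. C4 is the carbonyl carbon of the ester group: it carries the carbonyl oxygen, which has no label, and it is bonded to O1. The lactone ring has four members. Two bonds break, C2-C5 and O1-C4, and one reactant gives two products. One fragment holds C5 and O1, the other holds C2 and C4. C5-O1 rises to a double bond, and C5 becomes the carbonyl carbon of the ketone `CC[C:5](=[O:1])c1cccc([N+](=O)[O-])c1`, which has no stereocentre. O1 is its carbonyl oxygen. C2-C4 rises to a double bond in the other product, ketene `[CH2:2]=[C:4]=O`, where C2 is the methylene end and C4 stands between C2 and the oxygen that it carried in the ester group. The level is B3LYP-D3(BJ)/def2-SVP throughout, and the kind of energy is electronic; each barrier stands above the reactant at its lowest located minimum; every structure stays as optimised in the gas phase; a solvent model changes the energy alone. From a conductor-like polarizable continuum model of acetonitrile to the SMD (solvation model based on density) continuum model of acetonitrile this step's barrier goes from 49.0 kcal/mol to 49.3 kcal/mol: a change of +0.3 kcal/mol. Among the steps counted for the class, 167 in all, the barrier shifts by a median of +0.5 kcal/mol, in eight of ten steps by +0.3 kcal/mol to +0.8 kcal/mol; this step, itself counted, lies at the lower edge of that span. Should a further step of the class come up, the estimate of the barrier in the SMD model of acetonitrile is the value in the conductor-like model of acetonitrile plus 0.5 kcal/mol, in most cases within 0.3 kcal/mol, the farthest that the span runs from its median; the margin is on the shift alone, not on how true either model is; the margin of this class is larger than half of its median shift (0.3 kcal/mol against 0.5 kcal/mol): in eight of ten counted steps the barrier shifts the same way, by +0.3 kcal/mol at one end and +0.8 kcal/mol at the other. With this step's own numbers the rule reads 49.0 kcal/mol plus 0.5 kcal/mol, or 49.5 kcal/mol; the barrier computed in the SMD model of acetonitrile is 49.3 kcal/mol, so that 0.2 kcal/mol lies between the two, inside the margin; with nothing added the gap would be 0.3 kcal/mol.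

How often such an estimate holds was counted on some computed cases of the class; for further cases it may hold less often.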